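`CC(C)(C)CC[S@@H+:4][Si-:9](C)C`

Look at the left side of the drawing first. Silicon Si9 carries two methyl groups and a formal negative charge; next door, sulfur S4 carries a formal positive charge, the hydrogen H4 and a chain of two methylene groups ending in a tert-butyl group. The reaction as drawn is `CC(C)(C)CC[S@@H+:4][Si-:9](C)C>>CC(C)(C)CC[S:4][SiH:9](C)C`. The two methyl groups and the chain stay attached on the right side, and both formal charges are gone there. One hydrogen moves: Si9-H4 forms and S4-H4 breaks. As drawn, from left to right, this step is a shift of a hydrogen from sulfur to silicon in the Lewis adduct of a silylene with a single thiol molecule, the second half of the insertion into the S-H bond, computed in the gas phase.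

How high is the climb from left to right? When somebody quotes the barrier, which kind of energy is meant, and how far does the number move with the kind of energy or with the method?

Unless something else is named, an energy here is an electronic energy at ωB97M-V/def2-TZVP on geometries from B3LYP-D3(BJ)/def2-SVP in the gas phase and a barrier is counted from the reactant at its lowest located minimum. On that footing the saddle point has a 14.1 kcal/mol barrier in electronic energy above the reactant at its lowest located minimum at ωB97M-V/def2-TZVP//B3LYP-D3(BJ)/def2-SVP in the gas phase.

Now keep the saddle point and change the kind of energy. With zero-point energy counted in, the calculation arrives at a 12.0 kcal/mol barrier in electronic energy with zero-point energy above the reactant at its lowest located minimum at ωB97M-V/def2-TZVP//B3LYP-D3(BJ)/def2-SVP in the gas phase. Enthalpy comes next, and the saddle point has an 11.8 kcal/mol barrier in enthalpy above the reactant at its lowest located minimum at ωB97M-V/def2-TZVP//B3LYP-D3(BJ)/def2-SVP in the gas phase. Free energy is the next kind, and its harmonic form gives an 11.7 kcal/mol barrier in free energy (harmonic, 1 atm) above the reactant at its lowest located minimum at ωB97M-V/def2-TZVP//B3LYP-D3(BJ)/def2-SVP in the gas phase. The low modes after Grimme are the next change, and that treatment brings an 11.9 kcal/mol barrier in free energy (low modes after Grimme, 1 atm) above the reactant at its lowest located minimum at ωB97M-V/def2-TZVP//B3LYP-D3(BJ)/def2-SVP in the gas phase. The standard state of a free energy for a dissolved species is the fixed reference concentration at which that species is counted. On the molar standard state, the harmonic treatment comes to an 11.7 kcal/mol barrier in free energy (harmonic, 1 M) above the reactant at its lowest located minimum at ωB97M-V/def2-TZVP//B3LYP-D3(BJ)/def2-SVP in the gas phase. The Grimme treatment on that same standard state comes to an 11.9 kcal/mol barrier in free energy (low modes after Grimme, 1 M) above the reactant at its lowest located minimum at ωB97M-V/def2-TZVP//B3LYP-D3(BJ)/def2-SVP in the gas phase.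

Now keep the geometries and change the method. With the saddle point and the minima on both sides kept as optimised at B3LYP-D3(BJ)/def2-SVP, the barrier in electronic energy above the reactant at its lowest located minimum in the gas phase comes to 10.8 kcal/mol at B3LYP-D3(BJ)/def2-SVP, 10.4 kcal/mol at B3LYP/6-31G(d), 11.3 kcal/mol at B3LYP-D3(BJ)/def2-TZVP, 10.3 kcal/mol at PBE0-D3(BJ)/def2-TZVP and 14.1 kcal/mol at ωB97M-V/def2-TZVP. Each of the other methods can also be set against the method that made the geometries. With B3LYP-D3(BJ)/def2-SVP as the reference, B3LYP/6-31G(d)//B3LYP-D3(BJ)/def2-SVP moves the barrier, counted from the reactant at its lowest located minimum, by no more than 0.4 kcal/mol, in electronic energy in the gas phase: the two values count as about the same. Next, with B3LYP-D3(BJ)/def2-SVP as the reference, B3LYP-D3(BJ)/def2-TZVP//B3LYP-D3(BJ)/def2-SVP moves the barrier, counted from the reactant at its lowest located minimum, by no more than 0.5 kcal/mol, in electronic energy in the gas phase: the two values count as about the same. Likewise, with B3LYP-D3(BJ)/def2-SVP as the reference, PBE0-D3(BJ)/def2-TZVP//B3LYP-D3(BJ)/def2-SVP moves the barrier, counted from the reactant at its lowest located minimum, by no more than 0.5 kcal/mol, in electronic energy in the gas phase: the two values count as about the same.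

And where does the climb lead? The step shows a reaction energy of -52.2 kcal/mol in electronic energy between the minima at the two ends of the path at B3LYP-D3(BJ)/def2-SVP in the gas phase. The step also shows a reaction energy of -54.8 kcal/mol in electronic energy between the minima at the two ends of the path at ωB97M-V/def2-TZVP//B3LYP-D3(BJ)/def2-SVP in the gas phase.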